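The bonds of this step change in a ring of four reacting atoms at the saddle point, and the reaction as drawn is `O=[C:6]1[NH:9][CH:8](O)[CH2:2]1>>[H]/[N:9]=[CH:8]/O.O=[C:6]=[CH2:2]`. A class here gathers steps in which the same bonds change; in this step a carbon-carbon bond breaks, a carbon-nitrogen bond breaks, a carbon-carbon single bond becomes a double bond and a carbon-nitrogen single bond becomes a double bond; its fellow members are steps that start from one molecule, from two public data sets, recomputed here. In the steps of one class the same bonds change and the same ones share an atom; the members have at most 9 non-hydrogen atoms.

The reactant `O=[C:6]1[CH2:2][CH:8](O)[NH:9]1` is a cyclic amide, and its drawn ring holds four atoms. The carbonyl carbon C6 carries the exocyclic oxygen and is bonded to the nitrogen N9, which bears one hydrogen. N9 is bonded in turn to C8, a ring carbon that bears one hydrogen and a hydroxyl group. The methylene carbon C2 links C8 back to C6, and the amide link of the molecule is the N9-C6 bond. Two ring bonds that share no atom break: C8-C2 breaks and N9-C6 breaks. The other two ring bonds gain double-bond character: C2-C6 rises to a double bond, and C8-N9 rises to a double bond. The ring opens into two molecules. One is ketene, `[CH2:2]=[C:6]=O`, in which C6 now bears two double bonds, one to oxygen and one to the methylene end C2. The other is `[H]/[N:9]=[CH:8]/O`, in which N9 has C8 as its one heavy-atom neighbour and C8 holds the hydroxyl group on the new double bond.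

The two barriers told here count from the minimum at the reactant end of the path; in this class one molecule passes through the saddle point; all at B3LYP-D3(BJ)/def2-SVP in the gas phase, the geometries and harmonic frequencies too. A barrier with zero-point energy is the electronic barrier plus the change in the energy that vibrations retain at absolute zero. -2.6 kcal/mol: that is the correction of this step, whose barrier is 54.1 kcal/mol in electronic energy and 51.5 kcal/mol with zero-point energy. Four in five of 77 counted steps of the class show a correction from -3.9 kcal/mol to -1.9 kcal/mol, median -3.1 kcal/mol; this step's correction lies inside that range. The rule to carry over: electronic barrier less 3.1 kcal/mol gives the barrier with zero-point energy, within 1.2 kcal/mol for at least four in five counted steps. Applied here the rule yields 51.0 kcal/mol, the calculation 51.5 kcal/mol; that leaves 0.5 kcal/mol, which is inside the margin.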